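What is on each side of this step, and what margin do I keep on a further step of its class?

Let us read the groups off the drawing: `CC(=O)[N-:3][N+:1](C)=[CH2:4].CS(=O)(=O)/[CH:6]=[CH:9]/C>>CC(=O)[N:3]1[N:1](C)[CH2:4][C@@H:6](S(C)(=O)=O)[C@@H:9]1C`. As drawn, from left to right, this step is a 1,3-dipolar cycloaddition of an azomethine imine to an alkene. The azomethine imine on the left has three atoms in its reacting chain. N3 carries an acetyl group and the formal negative charge, N1 carries a methyl group and the formal positive charge, and C4 is a methylene end, doubly bonded to N1. The other molecule on the left is a neutral alkene with a trans double bond between C6 and C9. C6 carries a methylsulfonyl group and one hydrogen, and C9 carries a methyl group and one hydrogen. On the right stands one neutral molecule, with both formal charges gone. Two bonds are new on that side: C4-C6 forms between the methylene end and the sulfonyl-bearing carbon, and N3-C9 forms between the acetylated nitrogen and the methyl-bearing carbon. C4-N1 drops to a single bond, and C6-C9 drops to a single bond. The product holds a five-membered ring of two adjacent nitrogens and three carbons. In its drawing, C6 and C9 are stereocentres, each with its configuration given.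

All energies are electronic energies in the gas phase; both levels are run on one set of geometries, from B3LYP-D3(BJ)/def2-SVP; reaction energies are differences between the separate, relaxed molecules of the two sides. The reaction energy of this step is -39.7 kcal/mol at B3LYP/def2-SVP, -50.7 kcal/mol at B3LYP-D3(BJ)/def2-SVP; that is a shift of -11.0 kcal/mol. In this class, with 238 steps counted, the median shift is -8.8 kcal/mol and eight of ten fall between -10.7 kcal/mol and -7.3 kcal/mol; among those counted, this step lies under that span. For a further step in this class, its reaction energy at B3LYP/def2-SVP less 8.8 kcal/mol stands for the one at B3LYP-D3(BJ)/def2-SVP; 1.9 kcal/mol is the margin, that span's farthest reach from its median; that margin is on the change of level alone. Worked on this step, -39.7 kcal/mol less 8.8 kcal/mol makes -48.5 kcal/mol, where B3LYP-D3(BJ)/def2-SVP gives -50.7 kcal/mol; the two values lie 2.2 kcal/mol apart, outside the margin.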